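Before any number, what sits on the reacting atoms? In `CCC=[C:3]=[O:1]` the central carbon C3 carries the oxygen O1, and its other double bond runs to a carbon that bears an ethyl group. In `C[C:8](F)=[C:5]=O` the central carbon C5 carries its own oxygen, and its neighbour C8 bears a methyl group and a fluorine. Which bonds have to change? C8-C3 forms and C5-O1 forms, while C8-C5 drops to a single bond and C3-O1 drops to a single bond. The product `CC/C=[C:3]1/[O:1][C:5](=O)[C@:8]1(C)F` holds a four-membered ring with an exocyclic double bond at C3. The step drawn here, read from left to right, is a [2+2] cycloaddition of two ketenes to a 4-alkylidene beta-lactone (the diketene type).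

What could one foresee from these structures alone? The forecaster reasoned that fluorine and methyl on C8 would make C5 more electrophilic towards O1. It argued that this polar approach should keep the barrier down. The forecaster judged that the new quaternary centre at C8 and the four-membered ring would cost energy. It concluded that the bonds gained would outweigh that cost and that the reaction would release energy.

What has to be fixed before a barrier means anything? What follows is electronic energy at ωB97M-V/def2-TZVP on geometries from B3LYP-D3(BJ)/def2-SVP in the gas phase wherever nothing else is named, with each barrier counted from the separated molecules. The climb to the saddle point then comes out as a barrier of 17.2 kcal/mol in electronic energy above the separated molecules at ωB97M-V/def2-TZVP//B3LYP-D3(BJ)/def2-SVP in the gas phase. The blind forecast of 24.0 kcal/mol for the barrier in electronic energy above the separated molecules at ωB97M-V/def2-TZVP//B3LYP-D3(BJ)/def2-SVP in the gas phase lies 6.8 kcal/mol over the calculated value. The other end of the step needs a number too, and the calculation arrives at a reaction energy of -42.6 kcal/mol in electronic energy between the separate, relaxed molecules of the two sides at ωB97M-V/def2-TZVP//B3LYP-D3(BJ)/def2-SVP in the gas phase. The blind forecast of -22.0 kcal/mol for the reaction energy in electronic energy between the separate, relaxed molecules of the two sides at ωB97M-V/def2-TZVP//B3LYP-D3(BJ)/def2-SVP in the gas phase lies 20.6 kcal/mol over the calculated value.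

Is a bare electronic energy the barrier a sceptic should accept? The kinds of energy have to be gone through in turn. Zero-point energy is the vibrational energy that a molecule retains even at absolute zero. With that term included, the saddle point stands at a barrier of 18.2 kcal/mol in electronic energy with zero-point energy above the separated molecules at ωB97M-V/def2-TZVP//B3LYP-D3(BJ)/def2-SVP in the gas phase. Enthalpy brings a barrier of 17.6 kcal/mol in enthalpy above the separated molecules at ωB97M-V/def2-TZVP//B3LYP-D3(BJ)/def2-SVP in the gas phase. Free energy brings a barrier of 31.2 kcal/mol in free energy (harmonic, 1 atm) above the separated molecules at ωB97M-V/def2-TZVP//B3LYP-D3(BJ)/def2-SVP in the gas phase. What happens when the low modes are handled differently? The calculation then yields a barrier of 31.7 kcal/mol in free energy (low modes after Grimme, 1 atm) above the separated molecules at ωB97M-V/def2-TZVP//B3LYP-D3(BJ)/def2-SVP in the gas phase. And the standard state? The harmonic treatment now yields a barrier of 29.3 kcal/mol in free energy (harmonic, 1 M) above the separated molecules at ωB97M-V/def2-TZVP//B3LYP-D3(BJ)/def2-SVP in the gas phase. The treatment of low modes yields a barrier of 29.8 kcal/mol in free energy (low modes after Grimme, 1 M) above the separated molecules at ωB97M-V/def2-TZVP//B3LYP-D3(BJ)/def2-SVP in the gas phase.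

Does the number depend on the method, with the geometries left alone? With the saddle point and the minima on both sides kept as optimised at B3LYP-D3(BJ)/def2-SVP, the barrier in electronic energy above the separated molecules in the gas phase comes to 14.3 kcal/mol at B3LYP-D3(BJ)/def2-SVP, 18.9 kcal/mol at B3LYP/6-31G(d), 17.7 kcal/mol at B3LYP-D3(BJ)/def2-TZVP, 12.8 kcal/mol at PBE0-D3(BJ)/def2-SVP and 17.2 kcal/mol at ωB97M-V/def2-TZVP. Each change can also be read against the level of the geometries. For the smaller basis set without dispersion, in electronic energy in the gas phase, the change from B3LYP-D3(BJ)/def2-SVP to B3LYP/6-31G(d)//B3LYP-D3(BJ)/def2-SVP raises the barrier, counted from the separated molecules, by 4.7 kcal/mol. For the triple-zeta basis set, in electronic energy in the gas phase, the change from B3LYP-D3(BJ)/def2-SVP to B3LYP-D3(BJ)/def2-TZVP//B3LYP-D3(BJ)/def2-SVP raises the barrier, counted from the separated molecules, by 3.4 kcal/mol. For the other functional, in electronic energy in the gas phase, the change from B3LYP-D3(BJ)/def2-SVP to PBE0-D3(BJ)/def2-SVP//B3LYP-D3(BJ)/def2-SVP lowers the barrier, counted from the separated molecules, by 1.5 kcal/mol.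

One question remains: what does a continuum around the molecules do? Going from the gas phase to a conductor-like polarizable continuum model of acetonitrile at B3LYP-D3(BJ)/def2-SVP, in electronic energy, moves the barrier, counted from the separated molecules, by 0.2 kcal/mol, which counts as about the same, and going from the gas phase to the SMD (solvation model based on density) continuum model of acetonitrile at B3LYP-D3(BJ)/def2-SVP, in electronic energy, moves the barrier, counted from the separated molecules, by 0.6 kcal/mol, which counts as about the same. Going from the gas phase to a conductor-like polarizable continuum model of toluene at B3LYP-D3(BJ)/def2-SVP, in electronic energy, moves the barrier, counted from the separated molecules, by 0.1 kcal/mol, which counts as about the same, and going from the gas phase to the SMD (solvation model based on density) continuum model of toluene at B3LYP-D3(BJ)/def2-SVP, in electronic energy, moves the barrier, counted from the separated molecules, by 0.0 kcal/mol, which counts as about the same.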